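`COC/[N:2]=[C:4](\C)[N:6]=[N+:1]=[N-:5]`

A methoxymethyl group sits on N2 and a methyl group on C4. C4 also carries the azide chain through N6, with N1 in the middle of that chain and N5 at its end, and N2 and C4 are joined by a double bond as drawn. The step is written as `COC/[N:2]=[C:4](\C)[N:6]=[N+:1]=[N-:5]>>COC[n:2]1[c:4](C)[n:6][n:1][n:5]1`. Between the two sides, N2-N5 forms as a new bond. The product as drawn has a ring of five atoms, N2, C4, N6, N1 and N5, with the methoxymethyl group still on N2 and the methyl group still on C4. The step drawn here, read from left to right, is an azide-tetrazole ring closure.

The saddle point of this step and the minima on both sides were optimised at B3LYP-D3(BJ)/def2-SVP in gas phase, and each other level named here is a single point on those geometries. How high is the barrier at each of these levels? How far does the number differ from one level to another? As a convention for what comes, unless something else is named, an energy here is an electronic energy at B3LYP-D3(BJ)/def2-SVP in the gas phase, and a barrier is counted from the reactant at its lowest located minimum.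

The shifts from the geometry's own level come first. To begin with the level that differs in both parts of its name, set against B3LYP-D3(BJ)/def2-SVP, B3LYP/6-31G(d)//B3LYP-D3(BJ)/def2-SVP moves the barrier, counted from the reactant at its lowest located minimum, by 0.9 kcal/mol, which counts as about the same, both in electronic energy in the gas phase. Within the functional of the geometry, a second basis set comes next: set against B3LYP-D3(BJ)/def2-SVP, B3LYP-D3(BJ)/def2-TZVP//B3LYP-D3(BJ)/def2-SVP moves the barrier, counted from the reactant at its lowest located minimum, by 0.7 kcal/mol, which counts as about the same, both in electronic energy in the gas phase. Another functional on the basis set of the geometry gives the third case: set against B3LYP-D3(BJ)/def2-SVP, PBE0-D3(BJ)/def2-SVP//B3LYP-D3(BJ)/def2-SVP moves the barrier, counted from the reactant at its lowest located minimum, by 0.7 kcal/mol, which counts as about the same, both in electronic energy in the gas phase. The fourth single point again differs in both parts of its name: set against B3LYP-D3(BJ)/def2-SVP, ωB97M-V/def2-TZVP//B3LYP-D3(BJ)/def2-SVP moves the barrier, counted from the reactant at its lowest located minimum, by 0.6 kcal/mol, which counts as about the same, both in electronic energy in the gas phase. The last one returns to the basis set of the geometry: set against B3LYP-D3(BJ)/def2-SVP, ωB97X-D/def2-SVP//B3LYP-D3(BJ)/def2-SVP raises the barrier, counted from the reactant at its lowest located minimum, by 1.3 kcal/mol, both in electronic energy in the gas phase.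

What, then, are the barriers themselves, level by level? In the same order, the barrier in electronic energy above the reactant at its lowest located minimum in the gas phase, always with the saddle point and the minima on both sides as optimised at B3LYP-D3(BJ)/def2-SVP, comes to 13.3 kcal/mol at B3LYP-D3(BJ)/def2-SVP, 12.4 kcal/mol at B3LYP/6-31G(d), 14.0 kcal/mol at B3LYP-D3(BJ)/def2-TZVP, 14.0 kcal/mol at PBE0-D3(BJ)/def2-SVP, 13.9 kcal/mol at ωB97M-V/def2-TZVP and 14.6 kcal/mol at ωB97X-D/def2-SVP.

What separates the two ends of the step, the open chain and the ring? The geometry's own level opens the series with a -17.4 kcal/mol reaction energy in electronic energy between the separate, relaxed molecules of the two sides at B3LYP-D3(BJ)/def2-SVP in the gas phase. The first single point gives a -19.4 kcal/mol reaction energy in electronic energy between the separate, relaxed molecules of the two sides at B3LYP/6-31G(d)//B3LYP-D3(BJ)/def2-SVP in the gas phase. The second brings a -15.8 kcal/mol reaction energy in electronic energy between the separate, relaxed molecules of the two sides at B3LYP-D3(BJ)/def2-TZVP//B3LYP-D3(BJ)/def2-SVP in the gas phase. The third comes to a -22.2 kcal/mol reaction energy in electronic energy between the separate, relaxed molecules of the two sides at PBE0-D3(BJ)/def2-SVP//B3LYP-D3(BJ)/def2-SVP in the gas phase. The fourth gives a -22.9 kcal/mol reaction energy in electronic energy between the separate, relaxed molecules of the two sides at ωB97M-V/def2-TZVP//B3LYP-D3(BJ)/def2-SVP in the gas phase. The series closes with a -23.0 kcal/mol reaction energy in electronic energy between the separate, relaxed molecules of the two sides at ωB97X-D/def2-SVP//B3LYP-D3(BJ)/def2-SVP in the gas phase.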